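Student: What happens, bond by bond, in the step `O=[S:9]1(=O)[CH2:7][CH:10]=[CH:4][CH:2]=[C:8](c2ccc(Br)cc2)[CH2:1]1>>O=[S:9]=O.Brc1ccc([C:8](/[CH:2]=[CH:4]\[CH:10]=[CH2:7])=[CH2:1])cc1`, and how high is its barrier?

Tutor: Start with what sits on the atoms that matter. S9 carries two oxygens and is bonded to two methylene carbons, C7 and C1. The ring as drawn has seven members. C7 has C10 as its neighbour, and C10 is double-bonded to C4. On the other side, C1 has C8 as its neighbour, C8 is double-bonded to C2, and C8 carries the bromophenyl group. Two bonds break, C7-S9 and C1-S9. In the drawn open chain, C7-C10, C4-C2 and C8-C1 rise to double bonds, while C10-C4 and C2-C8 drop to single bonds. The step drawn here, read from left to right, is a cheletropic loss of sulfur dioxide from a 2,7-dihydrothiepine 1,1-dioxide to a hexa-1,3,5-triene whose middle double bond is cis along the chain.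

The forecaster reasoned that the allylic place of C7 and C1 would weaken both bonds to sulfur and keep the barrier down. It reasoned, mistakenly, that the bromophenyl group would relay developing radical or charge character at C1 into the aryl ring (the group sits on C8, the middle carbon of the allyl unit, onto which that character does not spread), and concluded that C1-S9 should stretch ahead of C7-S9. A nearly balanced energy change should place the transition state midway between the two ends. The forecaster judged that the difference between the two bonds would stay too small for a distinct second phase, so the path should run in a single stage.

Now to the calculation. Barriers are counted from the minimum at the reactant end of the path; unless something else is named they are given in electronic energy, in the gas phase, at B3LYP-D3(BJ)/def2-SVP. The bond orders are of Wiberg's kind, in the IAO basis.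

Take the two bonds to S9, C7-S9 and C1-S9. At 3% of the stretch of the path in which the bonds change the electronic energy at B3LYP-D3(BJ)/def2-SVP in the gas phase is 4.8 kcal/mol above the minimum at the reactant end of the path, with C7-S9 at 1.96 Å (bond order 0.65), C1-S9 at 1.85 Å (0.72).

Where does the transition state lie? The transition state lies at 53% of the stretch of the path in which the bonds change.

How high is it? The climb comes out as a barrier of 38.1 kcal/mol in electronic energy above the minimum at the reactant end of the path at ωB97M-V/def2-TZVP//B3LYP-D3(BJ)/def2-SVP in the gas phase. For the path itself the calculation has a barrier of 21.1 kcal/mol in electronic energy above the minimum at the reactant end of the path at B3LYP-D3(BJ)/def2-SVP in the gas phase. The blind forecast of 27.0 kcal/mol for the barrier in electronic energy above the minimum at the reactant end of the path at B3LYP-D3(BJ)/def2-SVP in the gas phase lies 5.9 kcal/mol over the calculated value.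

Next, the position of that saddle point. The blind forecast that the transition state would be central does not hold: judged by how far the bond changes have come at the transition state, 65% on average (under 40% early, over 60% late), the transition state is late; the per cent of the stretch says where it lies on the way, which is another measure.

Do the two bonds to sulfur change together or one after the other? The blind forecast that C1-S9 would change before C7-S9 along the path does not hold: along the path C1-S9 lags behind C7-S9. C7-S9 reaches half of its change at 35% of the stretch of the path in which the bonds change, and C1-S9 reaches half of its change at 51% of that stretch. The blind forecast that the path would run in one stage holds: along the path the bonds change in one stage.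

Follow C7-S9 and C1-S9 onward. At 98% of the stretch of the path in which the bonds change the electronic energy at B3LYP-D3(BJ)/def2-SVP in the gas phase is 16.8 kcal/mol above the minimum at the reactant end of the path, with C7-S9 at 2.97 Å (bond order 0.03), C1-S9 at 2.66 Å (0.11). At 98% of that stretch the path is not yet at its end: the energy there lies 6.3 kcal/mol above the minimum at the product end of the path. The calculation finds a reaction energy of 10.5 kcal/mol in electronic energy between the minima at the two ends of the path at B3LYP-D3(BJ)/def2-SVP in the gas phase. At this level and between these minima, the step is more uphill than the nearly balanced energy change that the forecaster expected. B3LYP-D3(BJ)/def2-SVP puts this step's reaction energy too low: on the same geometries ωB97M-V/def2-TZVP gives +21.3 kcal/mol.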